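`N#CC[C:7]([C-:3](C#N)[N+:1](c1ccccc1)=[CH2:6])=[O:4]`

We have one bond to make, C6-O4, and the drawing breaks none outright, so let us write the step on the board: `N#CC[C:7]([C-:3](C#N)[N+:1](c1ccccc1)=[CH2:6])=[O:4]>>N#CC[C:7]1=[C:3](C#N)[N:1](c2ccccc2)[CH2:6][O:4]1`. Let us read the left side slowly. C6 is a methylene carbon joined by a double bond to N1, and N1 bears the phenyl ring and a formal plus charge. C3 sits next to N1, carries a cyano group and a formal minus charge, and is bonded to C7. C7 holds O4 by a double bond and also carries a methylene group with the second cyano group on it.

Now the right side. Joining O4 to C6 closes a ring of five atoms: O4, C7, C3, N1 and C6. In the drawing, N1-C6 drops to a single bond and C7-O4 drops to a single bond, while C3-C7 rises to a double bond. The product carries no formal charges.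

As drawn, from left to right, this step is a ring closure of an acyl azomethine ylide to a 4-oxazoline.

The saddle point and the minima on both sides are optimised at B3LYP-D3(BJ)/def2-SVP, in the gas phase, and every other level we meet today is a single point on those geometries. So we have two questions for the board. How high is the barrier to closing this ring? And how far does that figure differ from one level to the next?

Unless something else is named, barriers are counted from the reactant at its lowest located minimum and given in electronic energy, in the gas phase, at B3LYP-D3(BJ)/def2-SVP.

Our starting figure for the ring closure is a barrier of 7.8 kcal/mol at B3LYP-D3(BJ)/def2-SVP in the gas phase, in electronic energy, above the reactant at its lowest located minimum. Take the dispersion term away, and the calculation has a barrier of 7.7 kcal/mol at B3LYP/def2-SVP//B3LYP-D3(BJ)/def2-SVP in the gas phase, in electronic energy, above the reactant at its lowest located minimum. Now we put the dispersion term back and swap the basis set, which brings a barrier of 7.1 kcal/mol at B3LYP-D3(BJ)/6-31G(d)//B3LYP-D3(BJ)/def2-SVP in the gas phase, in electronic energy, above the reactant at its lowest located minimum. A third basis set brings a barrier of 8.0 kcal/mol at B3LYP-D3(BJ)/def2-TZVP//B3LYP-D3(BJ)/def2-SVP in the gas phase, in electronic energy, above the reactant at its lowest located minimum. The series ends with a different functional and a barrier of 5.9 kcal/mol at ωB97M-V/def2-TZVP//B3LYP-D3(BJ)/def2-SVP in the gas phase, in electronic energy, above the reactant at its lowest located minimum.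

What about the product end of the step, taken in the same order? We begin with a -4.6 kcal/mol reaction energy at B3LYP-D3(BJ)/def2-SVP in the gas phase, in electronic energy, between the reactant and the product, each at its lowest located minimum. Taking the dispersion term away gives a -6.3 kcal/mol reaction energy at B3LYP/def2-SVP//B3LYP-D3(BJ)/def2-SVP in the gas phase, in electronic energy, between the reactant and the product, each at its lowest located minimum. The swap of basis set gives a -4.3 kcal/mol reaction energy at B3LYP-D3(BJ)/6-31G(d)//B3LYP-D3(BJ)/def2-SVP in the gas phase, in electronic energy, between the reactant and the product, each at its lowest located minimum. The third basis set gives a -2.8 kcal/mol reaction energy at B3LYP-D3(BJ)/def2-TZVP//B3LYP-D3(BJ)/def2-SVP in the gas phase, in electronic energy, between the reactant and the product, each at its lowest located minimum. The different functional gives a -8.8 kcal/mol reaction energy at ωB97M-V/def2-TZVP//B3LYP-D3(BJ)/def2-SVP in the gas phase, in electronic energy, between the reactant and the product, each at its lowest located minimum.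

Back to the barrier, and to the shifts against the level of the geometry. What does the dispersion term do here?

At B3LYP-D3(BJ)/def2-SVP, in electronic energy, the D3(BJ) dispersion term moves the barrier, counted from the reactant at its lowest located minimum, by 0.1 kcal/mol: the two values count as about the same.

And the two other basis sets?

Going from B3LYP-D3(BJ)/def2-SVP to B3LYP-D3(BJ)/6-31G(d)//B3LYP-D3(BJ)/def2-SVP, in electronic energy in the gas phase, moves the barrier, counted from the reactant at its lowest located minimum, by 0.7 kcal/mol: the two values count as about the same.

Going from B3LYP-D3(BJ)/def2-SVP to B3LYP-D3(BJ)/def2-TZVP//B3LYP-D3(BJ)/def2-SVP, in electronic energy in the gas phase, moves the barrier, counted from the reactant at its lowest located minimum, by 0.2 kcal/mol: the two values count as about the same.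

That leaves the different functional.

Going from B3LYP-D3(BJ)/def2-SVP to ωB97M-V/def2-TZVP//B3LYP-D3(BJ)/def2-SVP, in electronic energy in the gas phase, lowers the barrier, counted from the reactant at its lowest located minimum, by 1.9 kcal/mol.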